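`Cc1ccc([C:7](=[CH2:3])/[CH:5]=[CH:1]\[CH3:2])cc1`

Two bonds to hydrogen carry this step: H2-C2 breaks and H2-C3 forms. H2 starts on the methyl carbon C2 at one end of the chain in `Cc1ccc([C:7](=[CH2:3])/[CH:5]=[CH:1]\[CH3:2])cc1` and ends on C3, the methylene end at the other, giving `Cc1ccc(/[C:7]([CH3:3])=[CH:5]/[CH:1]=[CH2:2])cc1`. Between these two carbons lie C1, C5 and C7, and the double bonds have to move along as the hydrogen crosses. C2-C1 rises to a double bond and C5-C7 rises to a double bond. C1-C5 drops to a single bond and C7-C3 drops to a single bond. C7 keeps its tolyl ring throughout, and the ring takes no part in the list of changing bonds. The whole reaction reads `Cc1ccc([C:7](=[CH2:3])/[CH:5]=[CH:1]\[CH3:2])cc1>>Cc1ccc(/[C:7]([CH3:3])=[CH:5]/[CH:1]=[CH2:2])cc1`.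

The saddle point and the minima on both sides of it were optimised at B3LYP-D3(BJ)/def2-SVP in the gas phase. The other two levels are single points on those same structures. For somebody who wants to quote a barrier for this hydrogen shift, the questions are plain. How high is the barrier at the level of the geometries? What does each of the other two levels do to that number? What does the reaction energy look like at each of them?

A word on conventions comes before any energy: unless something else is named, an energy here is an electronic energy at B3LYP-D3(BJ)/def2-SVP in the gas phase, and a barrier is counted from the minimum at the reactant end of the path.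

Now the shifts. For the hydrogen transfer from C2 to C3, set against B3LYP-D3(BJ)/def2-SVP, PBE0-D3(BJ)/def2-TZVP//B3LYP-D3(BJ)/def2-SVP moves the barrier, counted from the minimum at the reactant end of the path, by 0.8 kcal/mol, which counts as about the same, both in electronic energy in the gas phase. For the second single-point level, set against B3LYP-D3(BJ)/def2-SVP, ωB97X-D/def2-SVP//B3LYP-D3(BJ)/def2-SVP raises the barrier, counted from the minimum at the reactant end of the path, by 2.8 kcal/mol, both in electronic energy in the gas phase.

The barriers themselves come in the same order of levels: keeping the structures of the saddle point and of the minima on both sides as B3LYP-D3(BJ)/def2-SVP gave them, the barrier in electronic energy above the minimum at the reactant end of the path in the gas phase is 32.1 kcal/mol at B3LYP-D3(BJ)/def2-SVP, 31.3 kcal/mol at PBE0-D3(BJ)/def2-TZVP and 34.9 kcal/mol at ωB97X-D/def2-SVP.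

That leaves the energy balance between `C=C(/C=C\C)c1ccc(C)cc1` and `C=C/C=C(\C)c1ccc(C)cc1`. With the geometries' own level the calculation finds a 0.1 kcal/mol reaction energy in electronic energy between the minima at the two ends of the path at B3LYP-D3(BJ)/def2-SVP in the gas phase. Next comes a 0.2 kcal/mol reaction energy in electronic energy between the minima at the two ends of the path at PBE0-D3(BJ)/def2-TZVP//B3LYP-D3(BJ)/def2-SVP in the gas phase. The third value is a 0.8 kcal/mol reaction energy in electronic energy between the minima at the two ends of the path at ωB97X-D/def2-SVP//B3LYP-D3(BJ)/def2-SVP in the gas phase.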